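`CC(=O)[N-:2]/[N+:8](C)=[N:1]/C.C1C[CH:5]=[CH:4]O1`

The bonds to be made are N1-C4 and N2-C5, and both stand in this drawing: `CC(=O)[N-:2]/[N+:8](C)=[N:1]/C.C1C[CH:5]=[CH:4]O1>>CC(=O)[N:2]1[N:8](C)[N:1](C)[C@H:4]2OCC[C@@H:5]12`. N1-N8 drops to a single bond, and C4-C5 drops to a single bond. As drawn, from left to right, this step is a 1,3-dipolar cycloaddition of an azimine to an alkene.

Now a plain reading of the partners. N2 carries the acetyl group and the formal negative charge, N8 carries a methyl group and the formal positive charge, and N1 carries the other methyl group. In the alkene, C4 is bonded to the ring oxygen and C5 to a ring methylene group. The product holds a new five-membered ring, and that ring shares two carbons with the oxygen ring.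

The saddle point has the endo shape. The saddle point and the minima on both sides were optimised at B3LYP-D3(BJ)/def2-SVP, and each other level is a single point on those structures. What does it cost to reach the saddle point, and how does that figure change from level to level? What does the reaction energy look like at each one?

Start with the level that supplied the structures. Here the level is B3LYP-D3(BJ)/def2-SVP in the gas phase, energies are told in electronic energy and a barrier is measured from the separated molecules, save where something else is named. For this step the calculation finds a barrier of 6.0 kcal/mol in electronic energy above the separated molecules at B3LYP-D3(BJ)/def2-SVP in the gas phase. The first single point gives a barrier of 10.3 kcal/mol in electronic energy above the separated molecules at M06-2X/6-31G(d)//B3LYP-D3(BJ)/def2-SVP in the gas phase. The second single point gives a barrier of 11.3 kcal/mol in electronic energy above the separated molecules at PBE0-D3(BJ)/def2-TZVP//B3LYP-D3(BJ)/def2-SVP in the gas phase.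

Now the other end of the step, where the new ring is closed. The level of the structures has a -45.1 kcal/mol reaction energy in electronic energy between the separate, relaxed molecules of the two sides at B3LYP-D3(BJ)/def2-SVP in the gas phase. The first single point has a -52.1 kcal/mol reaction energy in electronic energy between the separate, relaxed molecules of the two sides at M06-2X/6-31G(d)//B3LYP-D3(BJ)/def2-SVP in the gas phase. The second single point has a -44.6 kcal/mol reaction energy in electronic energy between the separate, relaxed molecules of the two sides at PBE0-D3(BJ)/def2-TZVP//B3LYP-D3(BJ)/def2-SVP in the gas phase.

Back to the barrier, since that is the figure a chemist planning this step reads first. How far does each single point stand from the level of the structures? Taking the first single point, from B3LYP-D3(BJ)/def2-SVP to M06-2X/6-31G(d)//B3LYP-D3(BJ)/def2-SVP the barrier, counted from the separated molecules, rises by 4.3 kcal/mol; both barriers are in electronic energy in the gas phase. Taking the second, from B3LYP-D3(BJ)/def2-SVP to PBE0-D3(BJ)/def2-TZVP//B3LYP-D3(BJ)/def2-SVP the barrier, counted from the separated molecules, rises by 5.3 kcal/mol; both barriers are in electronic energy in the gas phase.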